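`CC(=O)OC[C:8]1=[CH:1][C@H:9](C)[S:4](=O)(=O)[CH2:3]1>>CC(=O)OC[C:8](/[CH:1]=[CH:9]/C)=[CH2:3].O=[S:4]=O`

`C[C@@H:9]1[CH:1]=[C:8](c2ccccn2)[CH2:3][S:4]1(=O)=O>>C/[CH:9]=[CH:1]/[C:8](c1ccccn1)=[CH2:3].O=[S:4]=O`

The two reactions drawn here belong to one class: read from left to right, each is a cheletropic loss of sulfur dioxide from a 3-sulfolene to a diene.

What stays the same in the acetoxymethyl member and the 2-pyridyl member is the reactant's core, a five-membered ring of one sulfur and four carbons. The sulfur, S4, carries two oxygens and is bonded to C3, a methylene carbon, and to C9, which bears a methyl group and one hydrogen. C1 and C8 complete the ring and are joined by a double bond, with C1 bonded to C9 and C8 bonded to C3. Two bonds break, C9-S4 and C3-S4, and no new bond joins atoms that were apart. C9-C1 rises to a double bond, C8-C3 rises to a double bond, and C1-C8 drops to a single bond. The one group that is changed stands on C8: an acetoxymethyl group, attached through its methylene carbon, in the acetoxymethyl member, and a 2-pyridyl group, attached through the ring carbon next to the ring nitrogen, in the 2-pyridyl member. C8 is an end of neither breaking bond; it stands next to C3, an end of C3-S4. The products are sulfur dioxide, which holds S4, and an open-chain diene with the changed group on C8, a methylene end at C3 and a methyl group on C9.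

Both kinds of energy are computed on one set of geometries, optimised at B3LYP-D3(BJ)/def2-SVP, with the harmonic frequencies from there; either member's barrier starts from the reactant at its lowest located minimum; two barriers that lie 1.0 kcal/mol or less apart count as too close to call; the barriers are given at B3LYP-D3(BJ)/def2-SVP, in the gas phase, all of them; to get the zero-point-corrected energy, the harmonic vibrations' zero-point energy is added to the electronic energy.

For the acetoxymethyl member the barrier in electronic energy is 16.2 kcal/mol, for the 2-pyridyl member it is 19.8 kcal/mol; the gap is 3.6 kcal/mol, and the lower barrier is the acetoxymethyl member's.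

In the zero-point-corrected energy, the acetoxymethyl member has a barrier of 14.3 kcal/mol and the 2-pyridyl member one of 17.7 kcal/mol, a gap of 3.4 kcal/mol with the acetoxymethyl member as the lower.

The change from electronic energy to the zero-point-corrected energy moves the acetoxymethyl member's barrier by -1.9 kcal/mol and the 2-pyridyl member's by -2.1 kcal/mol; the gap between the two, counted as the 2-pyridyl member's barrier less the acetoxymethyl member's, changes from +3.6 kcal/mol to +3.4 kcal/mol, by 0.2 kcal/mol.

With 397 pairs of 293 reactions of this class counted, the sizes of the moves have these medians: 1.9 kcal/mol for a barrier, 0.2 kcal/mol for a gap; for eight of ten gaps the move is 0.3 kcal/mol or less; where the gap is called in electronic energy, in 225 pairs, the order holds in the zero-point-corrected energy in 211, turns in none and is too close to call in 14; this pair is among those counted.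

When a further pair of the class is taken up, carry the gap over from electronic energy to the zero-point-corrected energy unchanged and allow 0.3 kcal/mol, which covers eight cases of ten; the barriers themselves move at least twice as far: 1.9 kcal/mol in the median against 0.2 kcal/mol; none of these numbers says how accurate the harmonic treatment is.

This pair's own move of the gap, 0.2 kcal/mol, lies within the 0.3 kcal/mol that covers eight cases of ten; the pair's order holds: the acetoxymethyl member has the lower barrier in electronic energy and in the zero-point-corrected energy.

How often such an estimate holds was counted on some computed cases of the class; for further cases it may hold less often.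

On the same geometries the more reliable ωB97M-V/def2-TZVP gives electronic barriers of 30.7 kcal/mol for the acetoxymethyl member and 33.6 kcal/mol for the 2-pyridyl member.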